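What can be read off the drawings before anything is computed? One reaction is drawn as `O=c1o[cH:2][cH:8][cH:5][cH:3]1.Cc1ccc([CH:6]=[CH2:7])cc1>>Cc1ccc([C@H:6]2[C@@H:3]3C(=O)O[C@@H:2]([CH:8]=[CH:5]3)[CH2:7]2)cc1`, the other as `O=c1o[cH:2][cH:8][cH:5][cH:3]1.CC(=O)N(C)[CH:6]=[CH2:7]>>CC(=O)N(C)[C@@H:6]1[C@H:3]2C(=O)O[C@H:2]([CH:8]=[CH:5]2)[CH2:7]1`. Both start from the same ring, `O=c1[cH:3][cH:5][cH:8][cH:2]o1`. Its C3 sits next to the ring carbonyl and its C2 next to the ring oxygen. The alkene partner has a bare methylene end at C7 and carries its group at C6. That group is the one change: 4-methylphenyl in one member, acetyl(methyl)amino in the other. It sits directly on an atom that gains a bond. Two bonds form in each member, C3-C6 and C2-C7. What has to be known is what the group on C6 does to them.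

The forecaster reasoned that C2 would be the most electrophilic carbon of an electron-poor ring. It reasoned that the best partner would bring a nucleophilic C7 up to C2. The forecaster thought that the 4-methylphenyl group would push only weakly on C7. It argued that the nitrogen lone pair on C6 would make C7 richer than in the 4-methylphenyl member. It assumed that the acetyl group would siphon off some of that lone pair. It reasoned that lost conjugation would be a penalty for the same member. The forecaster expected the acetyl(methyl)amino member to have the lower barrier, and it guessed a figure for the gap.

The level is ωB97M-V/def2-TZVP//B3LYP-D3(BJ)/def2-SVP in the gas phase and the energies are given in electronic energy, unless something else is named; a barrier is counted from the separated molecules. On the order of the two barriers, the blind forecast that the acetyl(methyl)amino member would have the lower barrier does not hold: the barrier in electronic energy above the separated molecules at ωB97M-V/def2-TZVP//B3LYP-D3(BJ)/def2-SVP in the gas phase for the acetyl(methyl)amino member, 22.0 kcal/mol, is higher than that for the 4-methylphenyl member, 18.0 kcal/mol. In the calculation, the barrier in electronic energy above the separated molecules at ωB97M-V/def2-TZVP//B3LYP-D3(BJ)/def2-SVP in the gas phase of the acetyl(methyl)amino member lies 4.0 kcal/mol above that of the 4-methylphenyl member. On the size of that gap, the blind forecast of 3.0 kcal/mol for the gap by which the acetyl(methyl)amino member would lie below the other, both barriers taken in electronic energy above the separated molecules at ωB97M-V/def2-TZVP//B3LYP-D3(BJ)/def2-SVP in the gas phase, came out 7.0 kcal/mol too large.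

What do the two transition states look like? For the bonds and atoms that come next, the bond orders are of Wiberg's kind, in the IAO basis and the charges are IAO charges, at B3LYP-D3(BJ)/def2-SVP. The group stands on C6. The bond to ask about now is C3-C6: how long is it? C3-C6 at the transition state of the 4-methylphenyl member, 2.51 Å, is shorter than that bond at the transition state of the acetyl(methyl)amino member, 2.71 Å. What about C2-C7, at the end that bears no group? C2-C7 at the transition state of the acetyl(methyl)amino member, 1.89 Å, is shorter than that bond at the transition state of the 4-methylphenyl member, 1.98 Å. Which bond has come further within each member? C2-C7 is further along than C3-C6 at the transition state of the 4-methylphenyl member, and at the transition state of the acetyl(methyl)amino member, C2-C7 is further along than C3-C6. How far along the path do these saddle points stand? The transition state is early in both members.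

Lengths leave open how charge is spread over the reacting carbons. Start at the atom that carries the group: the charge on C6 at the transition state of the 4-methylphenyl member, -0.11 e, is more negative than that at the transition state of the acetyl(methyl)amino member, 0.00 e. Its partner in C3-C6 is C3, where the charge on C3 at the transition state of the acetyl(methyl)amino member, -0.26 e, is more negative than that at the transition state of the 4-methylphenyl member, -0.21 e. The remaining two carbons belong to the forming C2-C7 bond: the charge on C7 at the transition state of the 4-methylphenyl member, -0.28 e, is more positive than that at the transition state of the acetyl(methyl)amino member, -0.32 e, and the charge on C2 at the transition state of the 4-methylphenyl member, 0.10 e, and that at the transition state of the acetyl(methyl)amino member, 0.12 e, are about the same.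

One more reading of the barriers is available. The barrier in electronic energy above the separated molecules at B3LYP-D3(BJ)/def2-SVP in the gas phase for the 4-methylphenyl member, 13.3 kcal/mol, is lower than that for the acetyl(methyl)amino member, 16.2 kcal/mol. Where does each step end? The reaction energy in electronic energy between the separate, relaxed molecules of the two sides at ωB97M-V/def2-TZVP//B3LYP-D3(BJ)/def2-SVP in the gas phase for the 4-methylphenyl member, -29.1 kcal/mol, is lower than that for the acetyl(methyl)amino member, -23.6 kcal/mol. And the C2-C7 distance at the transition state: does it go along with the barrier?

In this pair the lower barrier in electronic energy above the separated molecules at ωB97M-V/def2-TZVP//B3LYP-D3(BJ)/def2-SVP in the gas phase goes with the longer C2-C7 distance at the transition state.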